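`FC(F)(F)Oc1cs[c:8]([N:5]=[N+:7]=[N-:6])[n:1]1`

Start with the groups, because you can read all of them off the drawing. C8 carries the azide group, a chain of three nitrogens with N5 on the ring and N6 at the outer end. N7, the middle atom of that chain, has a formal plus charge, and N6 has a formal minus charge. The ring itself is five-membered, with one sulfur and one nitrogen in it. C8 sits between that sulfur and N1. On the other side of N1 stands the ring carbon that bears the trifluoromethoxy group: three fluorines on one carbon, joined through oxygen to the ring. The remaining ring carbon carries a hydrogen and joins the sulfur.

Here is the step, with the reacting atoms labelled: `FC(F)(F)Oc1cs[c:8]([N:5]=[N+:7]=[N-:6])[n:1]1>>FC(F)(F)Oc1cs[c:8]2[n:5][n:7][n:6][n:1]12`.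

The step drawn here, read from left to right, is an azide-tetrazole ring closure.

Now compare the two sides. One bond forms, N1-N6, and no bond is drawn as breaking. The product has two five-membered rings, and they share one bond. That shared bond is C8-N1. The new ring runs from C8 through N5, N7 and N6 to N1. As drawn, the product carries no formal charges. The trifluoromethoxy group and the sulfur stand in the same places on both sides.

You need two conventions for what comes next. Energies are given in electronic energy at B3LYP-D3(BJ)/def2-SVP in the gas phase, unless something else is named, and a barrier is counted from the minimum at the reactant end of the path. Bond orders are Wiberg bond orders in the IAO basis.

Along the path the bonds change in one stage. Now put your eye on N1 and N6: at 26% of the stretch of the path in which the bonds change the electronic energy at B3LYP-D3(BJ)/def2-SVP in the gas phase is 24.1 kcal/mol above the minimum at the reactant end of the path, with N1-N6 at 2.16 Å (bond order 0.24).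

Where does the transition state lie? The transition state comes at 55% of the stretch of the path in which the bonds change.

How high is the barrier? The calculation finds a 27.5 kcal/mol barrier in electronic energy above the minimum at the reactant end of the path at B3LYP-D3(BJ)/def2-SVP in the gas phase. Beside it stands a 24.8 kcal/mol barrier in electronic energy above the minimum at the reactant end of the path at ωB97M-V/def2-TZVP//B3LYP-D3(BJ)/def2-SVP in the gas phase.

How far has the bond change come at the transition state? Judged by how far the bond change has come at the transition state, 45% (under 40% early, over 60% late), the transition state is central; the per cent of the stretch says where it lies on the way, which is another measure.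

Then look at N1-N6 again: at 77% of the stretch of the path in which the bonds change the electronic energy at B3LYP-D3(BJ)/def2-SVP in the gas phase is 24.7 kcal/mol above the minimum at the reactant end of the path, with N1-N6 at 1.63 Å (bond order 0.84).

The point at 77% of that stretch is not the path's end: its energy stands 12.1 kcal/mol above the minimum at the product end of the path. The step as a whole carries a reaction energy in electronic energy between the minima at the two ends of the path at B3LYP-D3(BJ)/def2-SVP in the gas phase that comes to 12.6 kcal/mol.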